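`c1cncc(-c2cc[n:9][c:1]([N:6]=[N+:7]=[N-:8])c2)c1`

On C1 of the reactant `c1cncc(-c2cc[n:9][c:1]([N:6]=[N+:7]=[N-:8])c2)c1` sits an azide group: C1 carries N6, N6 carries N7, and N7 carries the end atom N8. The atom next to C1 in the same ring is the ring nitrogen N9.

What else stands near those atoms? The remaining neighbour of C1 is a ring carbon bearing hydrogen, and the remaining neighbour of N9 is also a ring carbon bearing hydrogen. A second pyridine ring sits on the ring carbon across from N9, joined through one of its own carbons, and a single carbon separates that joining carbon from the nitrogen of the second ring. The azide group is drawn with a formal positive charge on N7 and a formal negative charge on N8. Both rings of the reactant are six-membered.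

What is the whole change as drawn? The step runs `c1cncc(-c2cc[n:9][c:1]([N:6]=[N+:7]=[N-:8])c2)c1>>c1cncc(-c2cc[n:9]3[n:8][n:7][n:6][c:1]3c2)c1`.

As drawn, from left to right, this step is an azide-tetrazole ring closure.

What does the product look like? The product `c1cncc(-c2cc[n:9]3[n:8][n:7][n:6][c:1]3c2)c1` has a five-membered ring fused to a six-membered ring, and it is drawn with no formal charges. The atoms of the new ring are N9, N8, N7, N6 and C1, and C1 and N9 belong to both rings. The second pyridine ring and its link to the first ring are the same on both sides of the arrow.

Which bonds change between these atoms? N9-N8 forms, and it is the one new bond of the step; no bond breaks. C1-N6 gains double-bond character. N7-N8 remains a link of the new ring, and its computed bond order goes down.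

How does the count of neighbours change at the reacting atoms? N9 has two bonded neighbours in the reactant and three in the product, N8 has one and then two, and C1 keeps its three.

A bond's progress is the share made of its change in Wiberg bond order from end to end of the path; the energies, electronic, in the gas phase, at B3LYP-D3(BJ)/def2-SVP, count from the minimum at the reactant end of the path. The barrier comes to 20.7 kcal/mol, the reaction energy to +1.6 kcal/mol. The saddle point in numbers: N9-N8 1.98 Å (bond order 0.45). There the forming bond has come 37% of its way; in its class, 382 steps computed alike, the median is 36% and eight of ten lie between 23% and 39%: this step lies inside that span. Cut in two at their median reaction energy, +0.9 kcal/mol, these steps part so: the half with the lower reaction energies has its saddle points at a median of 25%, the other half at 38%: in this class the bonds have come less far at the saddle points of the steps with the lower reaction energies; this step is of the half with the higher reaction energies. Over 87 classes computed alike the classes' saddle points lie at a median of 27% in the most downhill third of the classes, by their median reaction energies (-107.9 kcal/mol to -31.5 kcal/mol), of 39% in the middle third and of 51% in the third at the uphill end (-9.5 kcal/mol to +39.7 kcal/mol); this step's class, at +0.9 kcal/mol, stands in the last third; for related steps textbooks know this direction, the more downhill the earlier the saddle point, as the Hammond postulate. On a next step of this step's class allow for 13 points to either side of the class's median: eight of ten or more of its steps lie within that; less far the lower that next step's reaction energy. With the geometries unchanged, a better level, ωB97M-V/def2-TZVP, gives this step a reaction energy of -3.9 kcal/mol. In electronic energy the step is therefore downhill, not uphill. At ωB97M-V/def2-TZVP the median reaction energy for this step's class would be about -5 kcal/mol in place of +0.9 kcal/mol, so over half of the steps counted for it are downhill, not uphill.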